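`C[C@@H:3]1[CH:5]=[C:2](c2ccc(C#N)cc2)[CH2:6][S:1]1(=O)=O>>C/[CH:3]=[CH:5]\[C:2](c1ccc(C#N)cc1)=[CH2:6].O=[S:1]=O`

`C[C@H:3]1[CH:5]=[C:2](F)[CH2:6][S:1]1(=O)=O>>C/[CH:3]=[CH:5]\[C:2](F)=[CH2:6].O=[S:1]=O`

Read from left to right, both reactions drawn here are of one class: each is a cheletropic loss of sulfur dioxide from a 3-sulfolene to a diene.

One group changes between the two structures, the group on C2: the 4-cyanophenyl member has a benzene ring there, bound through one ring carbon and carrying a cyano group on the opposite ring carbon, and the fluoro member has a single fluorine atom. Each reactant is a five-membered ring of one sulfur and four carbons. Going round it from sulfur, the atoms are S1, C3, C5, C2 and C6. S1 carries two oxygens, C3 a methyl group and one hydrogen, C5 one hydrogen and C6 two hydrogens, and C5-C2 is the ring's double bond. In both members C3-S1 breaks and C6-S1 breaks, and S1 leaves with its two oxygens. No new bond joins two atoms that were apart. Within the carbon chain, C3-C5 rises to a double bond, C2-C6 rises to a double bond, and C5-C2 drops to a single bond. The changed group sits on C2, which is part of neither breaking bond but stands next to C6, an atom that loses its bond to S1. The products are sulfur dioxide and an open-chain diene. Its four chain carbons run C6, C2, C5, C3, with the changed group still on C2 and the methyl group on C3. The diene is drawn with the methyl group and C2 on the same side of C3-C5.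

The level B3LYP-D3(BJ)/def2-SVP and the gas phase hold for every barrier here; both kinds of energy are asked on one set of geometries, optimised at B3LYP-D3(BJ)/def2-SVP, with the harmonic frequencies from there; either member's barrier starts from the reactant at its lowest located minimum; which barrier is the lower is said only for gaps over 1.0 kcal/mol; 298.15 K and 1 atm, ideal gas, are the conditions of the free energies.

In electronic energy the calculation gives 23.4 kcal/mol for the 4-cyanophenyl member and 21.6 kcal/mol for the fluoro member: the two lie 1.8 kcal/mol apart, and the fluoro member has the lower barrier.

For the 4-cyanophenyl member the barrier in free energy is 20.8 kcal/mol, for the fluoro member it is 18.7 kcal/mol; the gap is 2.1 kcal/mol, and the lower barrier is the fluoro member's.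

The change from electronic energy to free energy moves the 4-cyanophenyl member's barrier by -2.6 kcal/mol and the fluoro member's by -2.9 kcal/mol; the gap between the two, counted as the fluoro member's barrier less the 4-cyanophenyl member's, changes from -1.8 kcal/mol to -2.1 kcal/mol, by 0.3 kcal/mol.

Across 397 counted pairs of 293 reactions in this class, a barrier's move has a median size of 2.5 kcal/mol, a gap's move one of 0.4 kcal/mol, and eight of ten gaps move by no more than 1.2 kcal/mol; of the 225 pairs whose gap is called in electronic energy, the order is kept in free energy by 179, turned round by none and too close to call for 46; this pair is one of those counted.

As for a further pair of this class, the estimate of the gap in free energy is the gap in electronic energy, to within 1.2 kcal/mol in eight cases of ten; a single barrier is another matter: its median move, 2.5 kcal/mol, is at least twice the gap's, 0.4 kcal/mol; the 1.2 kcal/mol comes from the spread of the gaps' moves and holds nothing of the error of the harmonic treatment.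

The gap of this pair moves by 0.3 kcal/mol, which lies within the 1.2 kcal/mol of eight in ten; the fluoro member has the lower barrier in electronic energy and in free energy alike: the order holds.

How often such an estimate holds was counted on some computed cases of the class; for further cases it may hold less often.

The electronic barriers are better taken from ωB97M-V/def2-TZVP, which on the same geometries gives 37.8 kcal/mol for the 4-cyanophenyl member and 36.2 kcal/mol for the fluoro member.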